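`[Rh+2:2]<-1<-2<-3<-4([O:4]C(=[O:5])C)(<-[cH]5[cH-]4[cH]1[cH]2[cH]35)<-[n:3]1ccccc1-c1[cH:6]cc(OC)c2c1CCC(N2)=O`

The organic partner is a pyridine with an aryl ring on the carbon next to its nitrogen; that aryl ring carries a methoxy group and is fused to a six-membered lactam, and the whole partner sits on Rh2 through the pyridine nitrogen N3. The step, from start to end: `[Rh+2:2]<-1<-2<-3<-4([O:4]C(=[O:5])C)(<-[cH]5[cH-]4[cH]1[cH]2[cH]35)<-[n:3]1ccccc1-c1[cH:6]cc(OC)c2c1CCC(N2)=O>>[Rh+2:2]1<-2<-3<-4<-5(<-[O:4]=C([OH:5])C)(<-[n:3]6ccccc6-c6c7c(NC(CC7)=O)c(OC)c[c:6]61)<-[cH]1[cH-]5[cH]4[cH]3[cH]21`

The step is a carbon-hydrogen cleavage at rhodium in which a bound carboxylate takes the hydrogen. As drawn, Rh2-C6 and H6-O5 form, and C6-H6 breaks. A neural network potential named OrbMol v2 yielded both geometries and energies. The ligands on Rh2 at the start include cyclopentadienyl and acetate. The acetate sits on Rh2 through O4, and O5 is its free oxygen. At the start C6 touches Rh2, though the drawing shows no bond. The whole is a cation with one charge, computed without a counterion.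

A forecaster was given a note on the starting form, the drawing and the kind of step, and no number. The forecaster reasoned that with C6 already touching Rh2 the arene was pre-bound, the costly opening of a coordination site was already paid, and only a compact six-membered proton transfer to O5 remained, which pointed to a modest barrier. The unsubstituted cyclopentadienyl ring, less donating than a permethylated one, was taken to leave the rhodium more electrophilic, favouring the arene contact and acidifying H6, with the positive charge helping further. The methoxy group, meta to C6 and para to the pyridyl-bearing carbon, was judged a mild influence. The lactam's methylene, ortho to the biaryl link on the side away from C6, seemed to resist the near-planar shape the five-membered metallacycle demanded, building some strain as the ring closed. That strain was set against the gain from a strong rhodium-aryl bond and from acetic acid holding on through O4, perhaps with a weak contact from the new hydroxyl, and the forecaster settled on a nearly thermoneutral step. At the transition state it pictured the rhodium-carbon bond nearly formed, and the proton roughly shared between C6 and O5 on a well-stretched C6-H6 bond.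

OrbMol v2 was fitted to ωB97M-V/def2-TZVPD, and a small network taught at that level on like steps corrected the electronic energies. Zero-point energy is left out of the electronic energies, and a hydrogen moves in this step. The zero is the starting minimum, in gas-phase electronic energy. The path crosses a saddle point 5.9 kcal/mol above the start. One starting conformer lies behind the barrier. For the barrier the forecast came to 9.0 kcal/mol, 3.1 kcal/mol too high. Opening the carboxylate chelate comes before this step and is not in the barrier. The end lies 9.3 kcal/mol below the start. On the end minus the start the forecaster offered 0.0 kcal/mol, which is 9.3 kcal/mol too high.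

Now the geometry along the path. Rh2-C6 is 2.16 Å at the top of the barrier, against 2.44 Å in the starting form and 2.02 Å in the final form. On Rh2-C6 at the saddle point the forecaster offered 2.17 Å, which is 0.01 Å too long. C6-H6 goes from 1.09 Å in the starting form to 1.30 Å at the top of the barrier. The forecast of 1.36 Å for C6-H6 at the saddle point lay 0.06 Å too long. H6-O5 passes from 1.34 Å at the top of the barrier to 0.98 Å in the final form. At the top of the barrier the angle C6-H6-O5 comes to 172°. Rh2-O4 reads 2.07 Å at the top of the barrier, against 2.03 Å in the starting form and 2.14 Å in the final form. Rh2-N3 runs from 2.08 Å in the starting form to 2.07 Å at the top of the barrier and to 2.06 Å in the final form. In the final form Rh2, N3 and C6 close a five-membered ring, and acetic acid sits on Rh2 through O4, with the former H6 on O5. The angle O4-Rh2-C6 measures 100° at the top of the barrier. The angle N3-Rh2-C6 runs from 77° at the top of the barrier to 79° in the final form. The other steps of the cycle were not calculated.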